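`COC(=O)[C@@:5]12C[C@](C)(C=O)[C@@H:8]([CH:6]=[N:3]1)[N:2]=[N:7]2>>COC(=O)[C:5]1=[N:3][CH:6]=[CH:8][C@@](C)(C=O)C1.[N:2]#[N:7]`

`C[C@]1(C=O)C[C@:5]2(C)[N:3]=[CH:6][C@H:8]1[N:2]=[N:7]2>>C[C@]1(C=O)C[C:5](C)=[N:3][CH:6]=[CH:8]1.[N:2]#[N:7]`

One class holds both reactions shown: taken from left to right as drawn, either one is a retro-Diels-Alder loss of dinitrogen from the bridged adduct of an azine and an alkene or allene.

Both reactions have the same skeleton on the left-hand side and the same kind of pair on the right-hand side. The left-hand side is one molecule with C5 and C8 as bridgeheads, linked by three bridges of two atoms each: N7 and N2, joined by a double bond; N3 and C6, joined by a double bond; and a methylene carbon on C5 next to a quaternary carbon on C8, the latter carrying a methyl and a formyl group. The right-hand side is two molecules: dinitrogen, made of N2 and N7, and a six-membered ring of C5, N3, C6, C8 and the two carbons of the third bridge. The same bonds change in both members. C5-N7 and N2-C8 break, and these two are what tie N2 and N7 to the ring. C5-N3 rises to a double bond, C8-C6 rises to a double bond, C6-N3 drops to a single bond, and N7-N2 becomes a triple bond. The one group that differs sits on C5: the methoxycarbonyl member has a methoxycarbonyl group there, the methyl member a methyl group. On the left-hand side the group stands directly on a bridgehead, an atom that also holds N3 and N7; on the right-hand side it stands on C5 as a ring atom of the C5-N3 double bond.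

A difference of 1.0 kcal/mol or less is too close to call; above that, the lower reaction energy is the more negative or less positive one; reactants and products keep the structures optimised at B3LYP-D3(BJ)/def2-SVP, at whichever level their energy is computed; neither the kind of energy nor the medium changes: each number is an electronic reaction energy in the gas phase; right-hand side less left-hand side, taken between the separate, relaxed molecules of the two sides: that is either member's reaction energy. The reaction energies at B3LYP-D3(BJ)/def2-SVP are -35.3 kcal/mol (the methoxycarbonyl member) and -34.1 kcal/mol (the methyl member): a difference of 1.2 kcal/mol, and the methoxycarbonyl member lies lower. At B3LYP-D3(BJ)/def2-TZVP the methoxycarbonyl member shows a reaction energy of -41.2 kcal/mol, the methyl member one of -40.2 kcal/mol; with a difference of 1.0 kcal/mol no lower member is named. The difference, the methyl member's reaction energy less the methoxycarbonyl member's, is what a formal exchange would cost or give: the methyl member's reaction forwards together with the methoxycarbonyl member's backwards. On going from B3LYP-D3(BJ)/def2-SVP to B3LYP-D3(BJ)/def2-TZVP the reaction energy of the methoxycarbonyl member shifts by -5.9 kcal/mol, the one of the methyl member by -6.1 kcal/mol; the difference was +1.2 kcal/mol and becomes +1.0 kcal/mol: a change of 0.2 kcal/mol. In this class, where 416 pairs of 385 reactions are counted, by size, reaction energies shift by 5.7 kcal/mol in the median and differences change by 0.2 kcal/mol; eight in ten differences change by no more than 0.5 kcal/mol; of 191 pairs with a lower member at B3LYP-D3(BJ)/def2-SVP, that member is still the lower at B3LYP-D3(BJ)/def2-TZVP in 182, the other one in none, and the call is too close in 9; this pair is one of the pairs counted for the class. On a further pair from this class, the difference at B3LYP-D3(BJ)/def2-TZVP can be put equal to the one at B3LYP-D3(BJ)/def2-SVP, a rule that is off by 0.5 kcal/mol or less eight times out of ten; the ranking is kept in 182 of 191 ranked pairs; a difference changes by 0.2 kcal/mol in the median, a reaction energy on its own shifts by 5.7 kcal/mol: at least twice as much; the accuracy of either level is not what these counts test. Held against that rule, this pair's difference changes by 0.2 kcal/mol, within the rule's 0.5 kcal/mol; the methoxycarbonyl member lies lower at B3LYP-D3(BJ)/def2-SVP, while at B3LYP-D3(BJ)/def2-TZVP no lower member can be named.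

How often such an estimate holds was counted on some computed cases of the class; for further cases it may hold less often.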